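Every bond survives the step, and each molecule ends with the connections it began with. Compound P, `Oc1ccc2c[c:1]([C:6](=[O:3])[NH:5][c:4]3c(O)ccc[cH:7]3)c(O)cc2c1`, holds an amide whose carbonyl carbon C6 is attached to C1 of a naphthalene ring system, with a hydroxyl group on the ring carbon next to C1 and another on the far ring. Compound Q, `O=C(CSc1cc[c:10]([NH:8][C:14](=[O:9])[CH:11](Cl)Cl)[cH:12]c1)Nc1ccc(Br)cn1`, holds an amide whose carbonyl carbon C14 carries the dichloromethyl carbon C11. Each shows a turn about the bond from carbon to nitrogen of an N-aryl amide. At the moving part the drawings share a carbonyl oxygen, a nitrogen with its hydrogen, and a benzene ring attached to that nitrogen. They part at the carbon group on the carbonyl, aromatic at C1 and aliphatic at C11, and at the benzene ring. In compound P that ring has a hydroxyl group on the carbon next to C4; in compound Q it has a sulfur atom on the carbon opposite C10, leading through a thioether chain to another amide and a bromopyridine ring. The neural network potential OrbMol v2 gave both geometries and energies. The torsions follow the ring and the hydrogen on the nitrogen, each measured against the carbonyl oxygen. Before the turn C4 of compound P stands on the side of O3, and after the turn H5 does. The torsion O3-C6-N5-H5 of compound P is about 170° before the turn, 68° in the transition state and about 10° after the turn, and the dihedral angle O3-C6-N5-C4 of compound P is about -5° before the turn, -60° at the saddle and about -160° after the turn. At the transition state both groups on N5 of compound P lean toward O3, one on each face of the carbonyl plane. At the transition state C6-N5 of compound P comes to 1.44 Å; it is 1.36 Å before the turn and 1.36 Å after the turn. Before the turn the angle sum at N5 of compound P is 360°, at the saddle point about 340°, after the turn 359°. C6-O3 of compound P goes from 1.23 Å before the turn to 1.22 Å in the transition state and to 1.23 Å after the turn. N5-C4 of compound P turns as well on the way; at the transition state the tilt about N5-C4, counted from flat, of compound P comes to about 40°; it is about 5° before the turn and about 35° after the turn. A turn about C6-C1 of compound P comes with the motion, and C6-C1 of compound P is 1.49 Å before the turn, 1.46 Å at the transition state and 1.48 Å after the turn. Gas-phase electronic energy is meant, counted from the starting form. The ascent from that zero amounts to a 13.3 kcal/mol barrier for compound P. A single starting conformer stands behind each barrier. Counted from the start, the final form of compound P is 3.7 kcal/mol higher, which leaves a return barrier of compound P of 9.6 kcal/mol. OrbMol v2 aims to copy ωB97M-V in def2-TZVPD. The account of the other amide follows the same course, atom by atom. Before the turn C10 of compound Q stands on the side of O9, and after the turn H8 does. At the saddle point the torsion angle O9-C14-N8-H8 of compound Q comes to 67°; it is about 175° before the turn and about 5° after the turn, and the dihedral angle O9-C14-N8-C10 of compound Q is about 10° before the turn, -62° at the saddle point and about -175° after the turn. At the transition state C10 and H8 of compound Q straddle the carbonyl plane and lean toward O9. C14-N8 of compound Q is 1.35 Å before the turn, 1.44 Å at the saddle and 1.37 Å after the turn. Before the turn the sum of the three bond angles at N8 of compound Q is 359°, at the transition state about 340°, after the turn 360°. C14-O9 of compound Q is 1.21 Å before the turn, 1.19 Å at the transition state and 1.21 Å after the turn. C10-N8 of compound Q turns as well on the way; the tilt about C10-N8, counted from flat, of compound Q goes from about 10° before the turn to about 40° at the saddle and to about 40° after the turn. A turn about C14-C11 of compound Q comes with the motion, and C14-C11 of compound Q is 1.53 Å at all three points. The forward step here requires an 18.3 kcal/mol barrier for compound Q. The second minimum of compound Q sits 7.2 kcal/mol above the first, and the profile closes with 11.1 kcal/mol for the reverse step of compound Q. Each molecule has a single computed transition state here, and others may exist. The forward barriers can now be set side by side. The barrier of compound Q is 5.0 kcal/mol higher than that of compound P. The axis of compound P sits between a naphthalene ring and a hydroxyl-bearing benzene ring, and the axis of compound Q sits between a dichloromethyl group and a sulfur-bearing benzene ring. These are different molecules, so a gap in barrier need not come from the axis alone.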